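`N#C[C:1]#[N+:7][O-:3].COC(=O)[C:8](CO)=[CH2:4]`

Bonds to be made: C1-C4 forms, and O3-C8 forms. Nothing on my list breaks. I write the step out to keep the labels straight: `N#C[C:1]#[N+:7][O-:3].COC(=O)[C:8](CO)=[CH2:4]>>COC(=O)[C@@:8]1(CO)[O:3][N:7]=[C:1](C#N)[CH2:4]1`.

One molecule is `N#C[C:1]#[N+:7][O-:3]`. Its C1 carries a cyano group and is drawn with a triple bond to N7, and N7 holds O3. The other is `COC(=O)[C:8](CO)=[CH2:4]`. Here C4 is the methylene end of the alkene. C8 bears the ester group and the hydroxymethyl group.

I close the ring in my head. C1 takes C4. O3 takes C8. C1-N7 drops to a double bond. C4-C8 drops to a single bond. In the product `COC(=O)[C@@:8]1(CO)[O:3][N:7]=[C:1](C#N)[CH2:4]1` I count the ring as drawn: O3, N7, C1, C4, C8, five atoms. At the saddle point the reacting atoms form a ring of five atoms as well, and the ester carbonyl group is s-trans to the reacting C4-C8 double bond.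

The saddle point and the minima on both sides were optimised at B3LYP-D3(BJ)/def2-SVP. Every other level is a single point on those geometries. Now I need energies, and I fix the convention: unless something else is named, an energy here is an electronic energy at B3LYP-D3(BJ)/def2-SVP in the gas phase, and a barrier is counted from the separated molecules.

What is open? How high is the barrier at the geometry's own level? What does each of the other levels do to it? I voice no answer yet.

I take the shifts one level at a time, and I begin with the level that keeps the functional. Set against B3LYP-D3(BJ)/def2-SVP, B3LYP-D3(BJ)/6-31G(d)//B3LYP-D3(BJ)/def2-SVP lowers the barrier, counted from the separated molecules, by 1.8 kcal/mol, both in electronic energy in the gas phase. The next level keeps that basis set. Set against B3LYP-D3(BJ)/def2-SVP, M06-2X/6-31G(d)//B3LYP-D3(BJ)/def2-SVP raises the barrier, counted from the separated molecules, by 3.1 kcal/mol, both in electronic energy in the gas phase. Then come the two levels with the triple-zeta basis set. Set against B3LYP-D3(BJ)/def2-SVP, PBE0-D3(BJ)/def2-TZVP//B3LYP-D3(BJ)/def2-SVP raises the barrier, counted from the separated molecules, by 2.1 kcal/mol, both in electronic energy in the gas phase. Set against B3LYP-D3(BJ)/def2-SVP, ωB97M-V/def2-TZVP//B3LYP-D3(BJ)/def2-SVP raises the barrier, counted from the separated molecules, by 3.7 kcal/mol, both in electronic energy in the gas phase. One level remains. Set against B3LYP-D3(BJ)/def2-SVP, ωB97X-D/6-311+G(d,p)//B3LYP-D3(BJ)/def2-SVP raises the barrier, counted from the separated molecules, by 4.5 kcal/mol, both in electronic energy in the gas phase.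

Now the barriers themselves, in the same order of levels: on the geometries optimised at B3LYP-D3(BJ)/def2-SVP, the saddle point's and those of the minima on both sides, the barrier in electronic energy above the separated molecules in the gas phase comes to 6.9 kcal/mol at B3LYP-D3(BJ)/def2-SVP, 5.1 kcal/mol at B3LYP-D3(BJ)/6-31G(d), 10.0 kcal/mol at M06-2X/6-31G(d), 9.0 kcal/mol at PBE0-D3(BJ)/def2-TZVP, 10.6 kcal/mol at ωB97M-V/def2-TZVP and 11.4 kcal/mol at ωB97X-D/6-311+G(d,p).

And where does the product lie? For the geometry's own level the calculation gives a reaction energy of -42.2 kcal/mol in electronic energy between the separate, relaxed molecules of the two sides at B3LYP-D3(BJ)/def2-SVP in the gas phase. I commit to the same walk through the levels. Next stands a reaction energy of -46.2 kcal/mol in electronic energy between the separate, relaxed molecules of the two sides at B3LYP-D3(BJ)/6-31G(d)//B3LYP-D3(BJ)/def2-SVP in the gas phase. Then comes a reaction energy of -55.0 kcal/mol in electronic energy between the separate, relaxed molecules of the two sides at M06-2X/6-31G(d)//B3LYP-D3(BJ)/def2-SVP in the gas phase. The single points on the same optimised structures continue with a reaction energy of -46.9 kcal/mol in electronic energy between the separate, relaxed molecules of the two sides at PBE0-D3(BJ)/def2-TZVP//B3LYP-D3(BJ)/def2-SVP in the gas phase. After it I note a reaction energy of -52.3 kcal/mol in electronic energy between the separate, relaxed molecules of the two sides at ωB97M-V/def2-TZVP//B3LYP-D3(BJ)/def2-SVP in the gas phase. The walk closes with a reaction energy of -48.4 kcal/mol in electronic energy between the separate, relaxed molecules of the two sides at ωB97X-D/6-311+G(d,p)//B3LYP-D3(BJ)/def2-SVP in the gas phase.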